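Exam question: for the step `Fc1ccccc1[C:6]1([C:4](=[O:9])[N-:5][Br:1])CC1>>Fc1ccccc1[C:6]1([N:5]=[C:4]=[O:9])CC1.[Br-:1]`, state which bonds change, where the transition state lies, how high the barrier is and in what sequence the bonds change.

The answer starts at the reactant end of the path, with the anion `Fc1ccccc1[C:6]1([C:4](=[O:9])[N-:5][Br:1])CC1`. Read from the labels, C4 is a carbonyl carbon: it carries O9 by a double bond, N5 by a single bond and C6 by a single bond. N5 bears the formal negative charge and holds Br1 as its second neighbour. C6 has four bonds to carbon: one to C4, two inside its ring and one to the benzene ring, which carries fluorine at the position next to the point of attachment. The molecule has two rings, one of three carbons and a benzene ring of six.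

The step drawn here, read from left to right, is a Hofmann rearrangement of an N-haloamide anion to an isocyanate and a halide ion.

On the right of the arrow stand `[O:9]=[C:4]=[N:5][C:6]1(c2ccccc2F)CC1` and `[Br-:1]`. Comparing the two sides atom by atom gives the changes. C6-C4 breaks and C6-N5 forms, so C6 passes from C4 to N5 and takes its substituents along. N5-Br1 breaks, and the bromine leaves as bromide, carrying the negative charge. C4-N5 rises to a double bond. On the right C4 stands between N5 and O9, with a double bond to each, and N5 carries no formal charge. Of the drawn bonds that are made or broken, one forms and two break.

Now the calculation comes in. Charges are IAO charges and bond orders are Wiberg bond orders in the IAO basis. Unless something else is named, an energy here is an electronic energy at B3LYP-D3(BJ)/ma-def2-SVP (with p functions on hydrogen) in a conductor-like polarizable continuum model of water and a barrier is counted from the minimum at the reactant end of the path; the geometries were optimised in that medium too. What the structures leave open is the course of these changes along the path.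

Where does the transition state lie? 37% of the stretch of the path in which the bonds change lies before the transition state. And how far have the three bonds come there? At the transition state the three forming and breaking bonds stand, on average, at 43% of their change in bond order; under 40% counts as early and over 60% as late, so it is central; the per cent of the stretch measures something else, the place on the way. How high is it? The calculation puts the climb at a barrier of 14.7 kcal/mol in electronic energy above the minimum at the reactant end of the path at B3LYP-D3(BJ)/ma-def2-SVP (with p functions on hydrogen) in a conductor-like polarizable continuum model of water. Beside it stands a barrier of 18.9 kcal/mol in electronic energy above the minimum at the reactant end of the path at ωB97M-V/def2-TZVP//B3LYP-D3(BJ)/ma-def2-SVP (with p functions on hydrogen) in a conductor-like polarizable continuum model of water.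

The path has a single stage. Do C6-N5, C6-C4 and N5-Br1 change together or one after the other? Along the path N5-Br1 changes before C6-N5. Where along the stretch does each bond reach the middle of its change? N5-Br1 reaches half of its change at 31% of the stretch of the path in which the bonds change; C6-C4 reaches half of its change at 45% of that stretch; C6-N5 reaches half of its change at 52% of that stretch.

Turning to C6 and to Br1 on N5, at 51% of the stretch of the path in which the bonds change, the electronic energy at B3LYP-D3(BJ)/ma-def2-SVP (with p functions on hydrogen) in a conductor-like polarizable continuum model of water is 9.2 kcal/mol above the minimum at the reactant end of the path, with C6-N5 at 1.86 Å (bond order 0.50), C6-C4 at 1.82 Å (0.36), N5-Br1 at 2.74 Å (0.08).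

On C6 and N5 once more, at 99% of that stretch the energy is -26.1 kcal/mol, with C6-N5 at 1.49 Å (bond order 0.88), C6-C4 at 2.17 Å (0.05), N5-Br1 at 3.17 Å (0.01). From the point at 99% of that stretch the energy has 16.4 kcal/mol yet to fall to the minimum at the product end of the path. The step has a -42.5 kcal/mol reaction energy in electronic energy between the minima at the two ends of the path at B3LYP-D3(BJ)/ma-def2-SVP (with p functions on hydrogen) in a conductor-like polarizable continuum model of water.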